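The bonds that have to be made and broken can be read off the labelled atoms of this reaction: `C[C:3](C)=[C:4]=O.CC(=O)[C:8]#[CH:9]>>CC(=O)[C:8]1=[CH:9][C:4](=O)[C:3]1(C)C`. As drawn, from left to right, this step is a [2+2] cycloaddition of a ketene with an alkyne to a cyclobutenone.

The ketene, `C[C:3](C)=[C:4]=O`, has a chain of three heavy atoms joined by two double bonds: C3, C4 and the oxygen. C3 carries two methyl groups and no hydrogen. C4 stands between C3 and the oxygen and carries no further substituent. The alkyne, `CC(=O)[C:8]#[CH:9]`, has a terminal triple bond between C8 and C9. C9 carries one hydrogen. C8 carries an acetyl group, whose carbonyl carbon is joined directly to C8 and bears a methyl group.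

Two bonds form, and each joins a carbon of the ketene to a carbon of the alkyne. C3-C8 forms between the carbon with the two methyl groups and the carbon with the acetyl group. C4-C9 forms between the carbon with the oxygen and the carbon with the hydrogen. The drawn pairing therefore places the two methyl groups and the acetyl group on neighbouring atoms. No bond is broken outright, and the other two changes are changes of order. C3-C4 drops to a single bond. C9-C8, a triple bond in the alkyne, drops to a double bond.

The product, `CC(=O)[C:8]1=[CH:9][C:4](=O)[C:3]1(C)C`, holds a new four-membered carbon ring, made up of C3, C4, C9 and C8. In this ring C4 is a ketone carbon, C3 bears the two methyl groups, C8 bears the acetyl group, and C9 bears its hydrogen.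

In this class two molecules meet at the saddle point; level, geometries and harmonic frequencies: B3LYP-D3(BJ)/def2-SVP; ideal gases, 298.15 K, 1 atm each; barriers count from the separated molecules. The Gibbs free energy of activation is the electronic barrier plus the changes in zero-point energy and thermal enthalpy, plus the entropy term, which is minus the temperature times the change in entropy. This reaction's barrier: 17.0 kcal/mol in electronic energy, 29.4 kcal/mol in free energy; the correction is +12.4 kcal/mol. The entropy term alone comes to +12.5 kcal/mol: at the saddle point two molecules move as one unit, and free motion has turned into vibration. 70 reactions counted for the class: a median correction of +11.9 kcal/mol, four in five between +10.2 kcal/mol and +13.6 kcal/mol; here it lies inside that range. For a further reaction of the class: its electronic barrier plus 11.9 kcal/mol, margin 1.7 kcal/mol: enough in at least four of five counted reactions. 17.0 kcal/mol plus 11.9 kcal/mol makes 28.9 kcal/mol; computed: 29.4 kcal/mol; the gap, 0.5 kcal/mol, lies inside the margin.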